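As drawn in `[H]/N=[C:6](/C)[CH:8]=C.CC(N)[NH2:4]>>[H]/N=[C:6](/C)[NH:4]C(C)N.C=[CH2:8]`, C6 is the imine carbon and bears a methyl group as well as the vinyl group whose inner carbon is C8, while N4 is one of the two amino nitrogens on a carbon that also carries a methyl group and one hydrogen. Sorted by what happens to the bonds, this step stands with steps that start from two molecules, from a public data set, recomputed alike, in which likewise a carbon-hydrogen bond forms, a carbon-nitrogen bond forms, a carbon-carbon bond breaks and a hydrogen-nitrogen bond breaks. The sorting looks at the changing bonds and at which of them share an atom, at nothing beyond in the molecules; the members hold up to 10 non-hydrogen atoms. The molecule that holds C6, `[H]/N=[C:6](/C)[CH:8]=C`, is an unsaturated imine: its carbon-nitrogen double bond and its carbon-carbon double bond are joined through the C6-C8 single bond. The other molecule, `CC(N)[NH2:4]`, is a geminal diamine, and H4 is one of the two hydrogens on N4. C8 bears one hydrogen, and C6 none. Two bonds break, N4-H4 and C6-C8, and two bonds form, N4-C6 and H4-C8. At the saddle point, N4, H4, C8 and C6 form a ring of four atoms. The products are `[H]/N=[C:6](/C)[NH:4]C(C)N`, in which the new N4-C6 bond links the imine carbon to the nitrogen of the diamine and N4 keeps one hydrogen, and ethene, `C=[CH2:8]`, in which C8 now bears the former H4. Barriers from the separated molecules, in electronic energy, in the gas phase, on geometries optimised at B3LYP-D3(BJ)/def2-SVP. At B3LYP/def2-SVP this step's barrier is 79.1 kcal/mol, at B3LYP-D3(BJ)/def2-SVP 71.4 kcal/mol: a move by -7.7 kcal/mol. That move has a median of -6.2 kcal/mol in its class (90 steps computed alike) and runs from -7.7 kcal/mol to -4.5 kcal/mol in eight of ten: this step lies at the lower edge of that span. For a next step of this class computed alike, add the class's median to its barrier at B3LYP/def2-SVP and allow 1.7 kcal/mol either way for the barrier at B3LYP-D3(BJ)/def2-SVP: it held in eight of ten or more of these steps. With nothing added this step's barriers at B3LYP/def2-SVP and at B3LYP-D3(BJ)/def2-SVP lie 7.7 kcal/mol apart; adding the median gives 72.9 kcal/mol and leaves 1.5 kcal/mol: within the allowance. This step belongs to the 90 steps counted.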